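Bonds to make and break, from `C/[N:2]=[C:3](\C)[CH-:9][N+:7]#[C:8]c1cc(F)cc(F)c1>>C[n:2]1[c:3](C)[cH:9][n:7][c:8]1-c1cc(F)cc(F)c1`: C8-N2 forms, and nothing is drawn as breaking. As drawn, from left to right, this step is a ring closure of a C-imidoyl nitrile ylide to an imidazole. N2, C3, C9, N7 and C8 make up an open chain, and the new bond joins its two ends. The imidazole on the right has a five-membered ring. Substituents to keep in mind: N2 and C3 each carry a methyl group, C8 carries the aryl ring with its two fluorines, and C9 bears one hydrogen. On the left, C9 has the formal negative charge and N7 the formal positive one. Reading the right side with alternating bonds, C9-C3 gains double-bond character and C3-N2 drops to a single bond. C8-N7 is a triple bond on the left and a double bond on the right.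

Open questions: how close are C8 and N2 at the transition state, how far have the bonds along the chain moved, and how high is the barrier?

Distance comes next. The optimised structure has C8-N2 measuring 2.74 Å at the transition state, against C8-N2 measuring 1.39 Å at the product end of the path. For the bond changes, the bond orders are of Wiberg's kind, in the IAO basis and the charges are IAO charges, at B3LYP-D3(BJ)/def2-SVP. C8-N2 has made 5% of its change in bond order at the transition state, with a bond order of 0.12 for C8-N2. Along the chain, the saddle point carries a bond order of 1.16 for C9-C3, a bond order of 2.19 for C8-N7 and a bond order of 1.70 for C3-N2.

What about charge at the two ends of the new bond? C8 carries a charge of 0.05 e on C8 at the reactant end of the path and a charge of 0.18 e on C8 at the transition state. N2 carries a charge of -0.33 e on N2 at the reactant end of the path and a charge of -0.36 e on N2 at the transition state.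

Where does this saddle point lie between the two sides? This is an early transition state.

Now the energies. Energies are given in electronic energy at ωB97X-D/def2-TZVP//B3LYP-D3(BJ)/def2-SVP in the gas phase, unless something else is named, and a barrier is counted from the reactant at its lowest located minimum. The climb comes out as a 2.2 kcal/mol barrier in electronic energy above the reactant at its lowest located minimum at ωB97X-D/def2-TZVP//B3LYP-D3(BJ)/def2-SVP in the gas phase. And where does the step end? The calculation puts that end at a reaction energy of -66.7 kcal/mol in electronic energy between the separate, relaxed molecules of the two sides at ωB97X-D/def2-TZVP//B3LYP-D3(BJ)/def2-SVP in the gas phase.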